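Start with what sits around the reacting atoms in `N#CC[C@@H:7]1[CH:4]=[CH:9][S:8]1>>N#CC/[CH:7]=[CH:4]/[CH:9]=[S:8]`. The starting material is a four-membered ring with one sulfur in it. C7 carries one hydrogen and a methylene that ends in the cyano group. C4 and C9 are joined by the ring double bond and carry one hydrogen each. S8 links C9 to C7 and carries nothing else.

The right-hand side is an open chain: the cyano group and its methylene at one end, C7 and C4 joined by a double bond in the middle, and C9 doubly bonded to S8 at the far end. The one bond that breaks is S8-C7. The other three change bond order: S8-C9 rises to a double bond, C4-C7 rises to a double bond, and C9-C4 drops to a single bond.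

As drawn, from left to right, this step is a four-electron ring opening of a 2H-thiete.

How high is the climb from the ring to the saddle point? Someone planning a reaction hears "the barrier" as one figure, yet a single saddle point can carry several, all correct. Which figures belong to this step, and where does the step end?

Before any figure comes the convention: energies are given in electronic energy at ωB97M-V/def2-TZVP//B3LYP-D3(BJ)/def2-SVP in the gas phase, unless something else is named, and a barrier is counted from the reactant at its lowest located minimum.

For this ring opening, the calculation finds a barrier in electronic energy above the reactant at its lowest located minimum at ωB97M-V/def2-TZVP//B3LYP-D3(BJ)/def2-SVP in the gas phase that comes to 29.0 kcal/mol.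

Bare electronic energy leaves the vibrations out. Zero-point energy is the vibrational energy a molecule still holds in its lowest vibrational state. Put that in, and the ring has to clear a barrier in electronic energy with zero-point energy above the reactant at its lowest located minimum at ωB97M-V/def2-TZVP//B3LYP-D3(BJ)/def2-SVP in the gas phase that comes to 27.5 kcal/mol.

Thermal terms come next, starting with enthalpy. Here the step shows a barrier in enthalpy above the reactant at its lowest located minimum at ωB97M-V/def2-TZVP//B3LYP-D3(BJ)/def2-SVP in the gas phase that comes to 27.5 kcal/mol.

Then comes free energy in its plain harmonic form. The ring opening now faces a barrier in free energy (harmonic, 1 atm) above the reactant at its lowest located minimum at ωB97M-V/def2-TZVP//B3LYP-D3(BJ)/def2-SVP in the gas phase that comes to 27.1 kcal/mol.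

Two choices remain, and the treatment of the low vibrational modes is the first of them. Changing that treatment brings a barrier in free energy (low modes after Grimme, 1 atm) above the reactant at its lowest located minimum at ωB97M-V/def2-TZVP//B3LYP-D3(BJ)/def2-SVP in the gas phase that comes to 27.4 kcal/mol.

The other choice is the standard state. For the step that brings a barrier in free energy (harmonic, 1 M) above the reactant at its lowest located minimum at ωB97M-V/def2-TZVP//B3LYP-D3(BJ)/def2-SVP in the gas phase that comes to 27.1 kcal/mol, and alongside it a barrier in free energy (low modes after Grimme, 1 M) above the reactant at its lowest located minimum at ωB97M-V/def2-TZVP//B3LYP-D3(BJ)/def2-SVP in the gas phase that comes to 27.4 kcal/mol.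

That leaves the end of the step, the open chain. The ring and the chain are linked by a -2.6 kcal/mol reaction energy in electronic energy between the minima at the two ends of the path at ωB97M-V/def2-TZVP//B3LYP-D3(BJ)/def2-SVP in the gas phase. For the same pair, the calculation also offers a -8.4 kcal/mol reaction energy in electronic energy between the minima at the two ends of the path at B3LYP-D3(BJ)/def2-SVP in the gas phase.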